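`COC(=O)C[C:5](CC(=O)OC)=[CH:4][CH2:8][N:9]=[N+:7]=[N-:3]`

Start with what the drawing holds. C5 bears two identical arms, each a methylene group ending in a methyl ester, and C5 is double-bonded to C4, which carries one hydrogen. C8 is a methylene group joined to C4, and it holds the azide through N9, with N7 in the middle of the chain and N3 at its end. The step as drawn is `COC(=O)C[C:5](CC(=O)OC)=[CH:4][CH2:8][N:9]=[N+:7]=[N-:3]>>COC(=O)C[C:5](CC(=O)OC)([CH:4]=[CH2:8])[N:3]=[N+:7]=[N-:9]`. From left to right, N3-C5 forms and N9-C8 breaks, C8-C4 rises to a double bond and C4-C5 drops to a single bond. As drawn, from left to right, this step is a [3,3]-sigmatropic shift of an allylic azide (Winstein rearrangement).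

A sceptic handed one number for this step has to ask what it counts. Which kind of energy is meant? From which point does the count start? How far does the number move when either choice changes?

The convention comes in here: unless something else is named, an energy here is an electronic energy at ωB97M-V/def2-TZVP on geometries from B3LYP-D3(BJ)/def2-SVP in the gas phase, and a barrier is counted from the reactant at its lowest located minimum. On that footing, the saddle point stands behind a 26.1 kcal/mol barrier in electronic energy above the reactant at its lowest located minimum at ωB97M-V/def2-TZVP//B3LYP-D3(BJ)/def2-SVP in the gas phase.

What happens once the molecule vibrates? Zero-point energy is the vibrational energy that a molecule keeps even in its lowest vibrational state. With it included, the step has a 24.3 kcal/mol barrier in electronic energy with zero-point energy above the reactant at its lowest located minimum at ωB97M-V/def2-TZVP//B3LYP-D3(BJ)/def2-SVP in the gas phase. Enthalpy brings a 24.1 kcal/mol barrier in enthalpy above the reactant at its lowest located minimum at ωB97M-V/def2-TZVP//B3LYP-D3(BJ)/def2-SVP in the gas phase. Free energy brings a 24.7 kcal/mol barrier in free energy (harmonic, 1 atm) above the reactant at its lowest located minimum at ωB97M-V/def2-TZVP//B3LYP-D3(BJ)/def2-SVP in the gas phase. What of the low modes? Their treatment gives a 24.6 kcal/mol barrier in free energy (low modes after Grimme, 1 atm) above the reactant at its lowest located minimum at ωB97M-V/def2-TZVP//B3LYP-D3(BJ)/def2-SVP in the gas phase.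

Does the standard state count for anything? The harmonic treatment gives a 24.7 kcal/mol barrier in free energy (harmonic, 1 M) above the reactant at its lowest located minimum at ωB97M-V/def2-TZVP//B3LYP-D3(BJ)/def2-SVP in the gas phase. The treatment of the low modes gives a 24.6 kcal/mol barrier in free energy (low modes after Grimme, 1 M) above the reactant at its lowest located minimum at ωB97M-V/def2-TZVP//B3LYP-D3(BJ)/def2-SVP in the gas phase. How large is the correction on its own, apart from the electronic part? Going from electronic energy to free energy (harmonic, 1 M) at B3LYP-D3(BJ)/def2-SVP in the gas phase lowers the barrier, counted from the reactant at its lowest located minimum, by 1.4 kcal/mol.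

That leaves the starting point. Every barrier so far begins at the reactant's lowest minimum. The minimum at the reactant end of the path is a starting point of its own, and the calculation gives a 26.4 kcal/mol barrier in electronic energy above the minimum at the reactant end of the path at ωB97M-V/def2-TZVP//B3LYP-D3(BJ)/def2-SVP in the gas phase.

Where does the step lead? The step has a reaction energy in electronic energy between the minima at the two ends of the path at ωB97M-V/def2-TZVP//B3LYP-D3(BJ)/def2-SVP in the gas phase that comes to 2.7 kcal/mol. It also has a reaction energy in electronic energy between the minima at the two ends of the path at B3LYP-D3(BJ)/def2-SVP in the gas phase that comes to 2.4 kcal/mol.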